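Start with what is drawn. The dipole `N#C[C:6]#[N+:8][O-:5]` is a three-atom unit, C6, N8 and O5, with a formal negative charge on O5, a formal positive charge on N8, and a cyano group attached to C6. Its partner `N#C/[CH:9]=[CH:2]/Cl` is an alkene with one substituent at each end: C9 carries a cyano group and C2 carries a chlorine, on opposite sides of the double bond.

The two molecules can join in two orientations. In the path called cyano-bearing carbon at carbon, C6-C9 forms and O5-C2 forms, which gives `N#C[C:6]1=[N:8][O:5][C@H:2](Cl)[C@H:9]1C#N`, where chlorine and the ring oxygen share one carbon. In the path called cyano-bearing carbon at oxygen, C6-C2 forms and O5-C9 forms, which gives `N#C[C:6]1=[N:8][O:5][C@@H:9](C#N)[C@@H:2]1Cl`, where the cyano group and the ring oxygen share one carbon. In each product the ring has five members. In both paths the reacting atoms form a ring of five atoms at the transition state, the alkene bond between C9 and C2 drops to a single bond, and the triple bond between C6 and N8 drops to a double bond.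

What would one say from the structures alone? The forecaster reasoned that both partners carry cyano groups and that the polarisation of the alkene should therefore be what counts. It thought that the cyano group on C9 would leave C2 as the more responsive end of the double bond, and that the chlorine lone pairs would add to this. The forecaster argued that the oxygen end of the dipole should seek out C2, which would leave C6 to meet C9. It also expected a stabilising contact between the ring oxygen and the carbon-chlorine bond in that product, and it thought that part of this would be felt at the transition state. The forecaster judged that the cyano-bearing carbon at carbon path would have the lower barrier by a small gap.

A word on conventions: unless something else is named, an energy here is an electronic energy at ωB97M-V/def2-TZVP on geometries from B3LYP-D3(BJ)/def2-SVP in the gas phase, and a barrier is counted from the separated molecules. On the ranking, the blind forecast that the cyano-bearing carbon at carbon path would have the lower barrier holds: the barrier in electronic energy above the separated molecules at ωB97M-V/def2-TZVP//B3LYP-D3(BJ)/def2-SVP in the gas phase on the cyano-bearing carbon at carbon path, 16.2 kcal/mol, is lower than that on the cyano-bearing carbon at oxygen path, 17.3 kcal/mol. The blind forecast of 2.0 kcal/mol for the gap by which the cyano-bearing carbon at carbon path would lie below the other, both barriers taken in electronic energy above the separated molecules at ωB97M-V/def2-TZVP//B3LYP-D3(BJ)/def2-SVP in the gas phase, came out 0.9 kcal/mol too large, which counts as a hit.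

Now the two transition states themselves. For what comes next, by bond order is meant the Wiberg bond order in the IAO basis, by charge the IAO charge, at B3LYP-D3(BJ)/def2-SVP. With C9 at the dipole carbon, C6-C9 has made 33% of its change in bond order at the transition state of the cyano-bearing carbon at carbon path, and O5-C2 has made 25% of its change in bond order. In the other orientation, C6-C2 has made 35% of its change in bond order at the transition state of the cyano-bearing carbon at oxygen path, and O5-C9 has made 23% of its change in bond order. As to position along the path, the transition state is early in both paths.

The charges are the next thing to look at. On the dipole side, the two paths are about the same in the charge on C6 and the charge on O5, all at the transition state. The alkene carbons are where the two orientations can be set side by side. One transition state carries -0.20 e on C9 at the transition state of the cyano-bearing carbon at carbon path and -0.09 e on C2. Its rival carries -0.13 e on C2 at the transition state of the cyano-bearing carbon at oxygen path and -0.15 e on C9.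

Then the product side: the reaction energy in electronic energy between the separate, relaxed molecules of the two sides at ωB97M-V/def2-TZVP//B3LYP-D3(BJ)/def2-SVP in the gas phase on the cyano-bearing carbon at oxygen path, -42.0 kcal/mol, is higher than that on the cyano-bearing carbon at carbon path, -45.1 kcal/mol.

How much does the separation of the barriers hang on the method? At the level of the geometries, the barrier in electronic energy above the separated molecules at B3LYP-D3(BJ)/def2-SVP in the gas phase on the cyano-bearing carbon at carbon path, 13.5 kcal/mol, and that on the cyano-bearing carbon at oxygen path, 13.6 kcal/mol, are about the same. With the single-point energies, the barrier in electronic energy above the separated molecules at ωB97M-V/def2-TZVP//B3LYP-D3(BJ)/def2-SVP in the gas phase of the cyano-bearing carbon at oxygen path lies 1.1 kcal/mol above that of the cyano-bearing carbon at carbon path. The computed verdict is that the cyano-bearing carbon at carbon path is favoured over the cyano-bearing carbon at oxygen path, of the paths computed.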